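Student: How high is the barrier for this ring to lose carbon dioxide, when one saddle point seems to carry several numbers?

Tutor: Take the bonds that change in `O=[c:6]1[o:5][n:2][c:8](-[c:3]2ccc(F)cc2)[o:4]1>>O=[C:6]=[O:5].Fc1cc[c:3]([N:2]=[C:8]=[O:4])cc1`: C3-N2 forms, and C3-C8, N2-O5 and C6-O4 break. C8-O4 and O5-C6 each rise to a double bond. The reactant `O=[c:6]1[o:5][n:2][c:8](-[c:3]2ccc(F)cc2)[o:4]1` has a five-membered ring. The aryl carbon C3 is bonded to C8 in that ring and to N2 in the product `O=C=Nc1ccc(F)cc1`, and C6 departs with O5 as `O=C=O`. As drawn, from left to right, this step is a loss of carbon dioxide from a dioxazolone to an isocyanate (the Lossen type).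

Two questions stand open. How high is the saddle point between these structures? And how does its height read in each kind of energy and at each level of theory?

We need a convention to begin with: the level is ωB97M-V/def2-TZVP//B3LYP-D3(BJ)/def2-SVP in the gas phase and the energies are given in electronic energy, unless something else is named; a barrier is counted from the reactant at its lowest located minimum. On that footing, the step has a barrier of 44.9 kcal/mol in electronic energy above the reactant at its lowest located minimum at ωB97M-V/def2-TZVP//B3LYP-D3(BJ)/def2-SVP in the gas phase.

Now let us go through the kinds of energy, one at a time, for the same saddle point. Once zero-point energy is included, the step shows a barrier of 41.7 kcal/mol in electronic energy with zero-point energy above the reactant at its lowest located minimum at ωB97M-V/def2-TZVP//B3LYP-D3(BJ)/def2-SVP in the gas phase. Enthalpy is the next kind, and here we find a barrier of 42.5 kcal/mol in enthalpy above the reactant at its lowest located minimum at ωB97M-V/def2-TZVP//B3LYP-D3(BJ)/def2-SVP in the gas phase. Free energy comes after that, with a barrier of 40.3 kcal/mol in free energy (harmonic, 1 atm) above the reactant at its lowest located minimum at ωB97M-V/def2-TZVP//B3LYP-D3(BJ)/def2-SVP in the gas phase. With the standard state changed, the step has a barrier of 40.3 kcal/mol in free energy (harmonic, 1 M) above the reactant at its lowest located minimum at ωB97M-V/def2-TZVP//B3LYP-D3(BJ)/def2-SVP in the gas phase.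

One further choice concerns the soft vibrations. The treatment of low modes after Grimme gives each vibration an entropy between that of a harmonic oscillator and that of a free rotor, the closer to the rotor the softer the vibration, while zero-point energy and enthalpy stay harmonic. With this treatment the calculation has a barrier of 40.8 kcal/mol in free energy (low modes after Grimme, 1 atm) above the reactant at its lowest located minimum at ωB97M-V/def2-TZVP//B3LYP-D3(BJ)/def2-SVP in the gas phase. For the other standard state, the step shows a barrier of 40.8 kcal/mol in free energy (low modes after Grimme, 1 M) above the reactant at its lowest located minimum at ωB97M-V/def2-TZVP//B3LYP-D3(BJ)/def2-SVP in the gas phase.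

Now keep the geometries and vary the level of theory. With the saddle point and the minima on both sides kept as optimised at B3LYP-D3(BJ)/def2-SVP, the barrier in electronic energy above the reactant at its lowest located minimum in the gas phase comes to 42.1 kcal/mol at B3LYP-D3(BJ)/def2-SVP, 52.7 kcal/mol at M06-2X/6-31G(d), 49.3 kcal/mol at ωB97X-D/def2-SVP, 45.8 kcal/mol at ωB97X-D/def2-TZVP and 44.9 kcal/mol at ωB97M-V/def2-TZVP.

Each of these levels can also be read against the one that made the geometries. First in line, going from B3LYP-D3(BJ)/def2-SVP to M06-2X/6-31G(d)//B3LYP-D3(BJ)/def2-SVP, in electronic energy in the gas phase, raises the barrier, counted from the reactant at its lowest located minimum, by 10.6 kcal/mol. Next, going from B3LYP-D3(BJ)/def2-SVP to ωB97X-D/def2-SVP//B3LYP-D3(BJ)/def2-SVP, in electronic energy in the gas phase, raises the barrier, counted from the reactant at its lowest located minimum, by 7.2 kcal/mol. Then, going from B3LYP-D3(BJ)/def2-SVP to ωB97X-D/def2-TZVP//B3LYP-D3(BJ)/def2-SVP, in electronic energy in the gas phase, raises the barrier, counted from the reactant at its lowest located minimum, by 3.7 kcal/mol.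

Where does the step lead?

The step has a reaction energy in electronic energy between the minima at the two ends of the path at ωB97M-V/def2-TZVP//B3LYP-D3(BJ)/def2-SVP in the gas phase that comes to -40.1 kcal/mol. It also has a reaction energy in electronic energy between the minima at the two ends of the path at B3LYP-D3(BJ)/def2-SVP in the gas phase that comes to -45.2 kcal/mol.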